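What could the forecaster see? Only the drawn structures, the bonds that change, and the method and medium. No energy, no geometry, no computed number of any kind. I start from the same place.

The reactant is `C[CH:5]1[O:3][C:4](=O)N[CH:9]1O`, a ring of five atoms. C5 carries a methyl group and is joined to O3 and to C9. C9 carries a hydroxyl group and the ring nitrogen. C4 is the carbonyl carbon, held between O3 and the nitrogen. The products are `O=[C:4]1N[CH:9]1O` and `C[CH:5]=[O:3]`. I go through the bonds one at a time. C9-C4 forms. C9-C5 breaks. C4-O3 breaks. C5-O3 rises to a double bond. C4, the nitrogen and C9 end up as a ring of three atoms. C5 and O3 leave as the aldehyde. The four reacting atoms C9, C4, O3 and C5 make a ring of four at the saddle point.

Now the forecaster's line of thought. The forecaster reasoned that a carbonyl squeezed into a three-membered ring would make the product side costly, so the step should run strongly uphill. It reasoned that nothing in the reactant prepares the motion, and that giving up the carbamate's stabilization should cost energy. The forecaster thought that the hydroxyl group and the nitrogen on C9 could lend some electron density to the moving carbon, and that the methyl group on C5 could help the developing aldehyde carbon only weakly. It therefore expected a barrier above the range of ordinary pericyclic steps. From the uphill course the forecaster inferred that the transition state should look like the products. The new C9-C4 contact was expected to be already fairly short, and C9-C5 was expected to be stretched beyond a normal single bond.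

I turn to the calculation, geometry before energy. At the start the calculation gives C9-C5 measuring 1.55 Å at the reactant end of the path and C4-O3 measuring 1.37 Å. The saddle point shows 2.12 Å for C9-C4 and 2.31 Å for C9-C5 and 2.31 Å for C4-O3 at the transition state. For the closed three-membered ring the calculation gives C9-C4 measuring 1.48 Å at the product end of the path.

How far has each bond gone? A convention is needed: by bond order is meant the Wiberg bond order in the IAO basis, by charge the IAO charge. By the calculation, C4-O3 has made 89% of its change in bond order at the transition state, and C9-C5 has made 70% of its change in bond order. For the closing bond, C9-C4 has made 23% of its change in bond order. Over the set, on average the three forming and breaking bonds stand at 61% of their change in bond order. As for the course of the path, the path has a single stage.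

Now the energies, and their convention: barriers are counted from the minimum at the reactant end of the path; unless something else is named they are given in electronic energy, in the gas phase, at B3LYP-D3(BJ)/def2-SVP. The calculation gives a reaction energy of 62.4 kcal/mol in electronic energy between the minima at the two ends of the path at B3LYP-D3(BJ)/def2-SVP in the gas phase. For the climb it gives a barrier of 109.9 kcal/mol in electronic energy above the minimum at the reactant end of the path at B3LYP-D3(BJ)/def2-SVP in the gas phase.

I take the verdicts in turn. On the height: the blind forecast of 65.0 kcal/mol for the barrier in electronic energy above the minimum at the reactant end of the path at B3LYP-D3(BJ)/def2-SVP in the gas phase came out 44.9 kcal/mol too low. On the closing bond: the blind forecast of 2.00 Å for C9-C4 at the transition state came out 0.12 Å too short, which counts as a hit. On the carbon-carbon bond that opens: the forecast of 2.10 Å for C9-C5 came out 0.21 Å too short. On the place of the saddle point along the path: the blind forecast that the transition state would be late holds: this is a late transition state.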